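How far does the barrier of this step differ from one level of theory to the next?

Good question, and we start from the drawing, `C[C:4]([CH3:2])=[CH:6]/[C:7](C)=[N:8]/CC#N>>C[C:4](=[CH2:2])/[CH:6]=[C:7](/C)[NH:8]CC#N`. Read the left side atom by atom. C4 carries two carbon groups: a methyl group and the methyl carbon C2, which holds the hydrogen H2. C4 is double-bonded to C6, a carbon with one hydrogen. C6 is joined to C7, which carries a methyl group of its own and is double-bonded to N8. N8 in turn carries a methylene group that ends in the cyano group. Comparing the two sides, H2 has to leave C2 and arrive on N8: H2-N8 forms and H2-C2 breaks. Along the chain, C2-C4 rises to a double bond, C4-C6 drops to a single bond, C6-C7 rises to a double bond and C7-N8 drops to a single bond.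

As drawn, from left to right, this step is a [1,5] sigmatropic shift of hydrogen from a methyl group, cis to the imine carbon and facing the lone pair of nitrogen, to the nitrogen of a 1-azadiene, giving a dienamine.

The saddle point and the minima on both sides were optimised at B3LYP-D3(BJ)/def2-SVP in the gas phase, and each other level is a single point on those geometries. One convention comes ahead of the energies: unless the sentence names something else, read every energy as electronic energy at B3LYP-D3(BJ)/def2-SVP in the gas phase and every barrier as measured from the reactant at its lowest located minimum.

Three questions are open. What does B3LYP-D3(BJ)/6-31G(d) do to the barrier? What does B3LYP-D3(BJ)/def2-TZVP do to it? And what does PBE0-D3(BJ)/def2-TZVP do, with its own functional and its own basis set?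

Start with the two levels that differ from the reference in basis set alone. With B3LYP-D3(BJ)/def2-SVP as the reference, B3LYP-D3(BJ)/6-31G(d)//B3LYP-D3(BJ)/def2-SVP gives a barrier, counted from the reactant at its lowest located minimum, that is 3.8 kcal/mol higher, in electronic energy in the gas phase. Now the second basis set: with B3LYP-D3(BJ)/def2-SVP as the reference, B3LYP-D3(BJ)/def2-TZVP//B3LYP-D3(BJ)/def2-SVP gives a barrier, counted from the reactant at its lowest located minimum, that is 2.1 kcal/mol higher, in electronic energy in the gas phase. The last level differs from the reference in both functional and basis set. With B3LYP-D3(BJ)/def2-SVP as the reference, PBE0-D3(BJ)/def2-TZVP//B3LYP-D3(BJ)/def2-SVP moves the barrier, counted from the reactant at its lowest located minimum, by no more than 0.1 kcal/mol, in electronic energy in the gas phase: the two values count as about the same.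

With the shifts in hand, we can turn to the barriers themselves. Level after level on the same structures (the saddle point and the minima on both sides, from B3LYP-D3(BJ)/def2-SVP), the barrier in electronic energy above the reactant at its lowest located minimum in the gas phase reads 23.4 kcal/mol at B3LYP-D3(BJ)/def2-SVP, 27.2 kcal/mol at B3LYP-D3(BJ)/6-31G(d), 25.5 kcal/mol at B3LYP-D3(BJ)/def2-TZVP and 23.3 kcal/mol at PBE0-D3(BJ)/def2-TZVP.

One more question remains for the same levels: what separates the two minima, `CC(C)=C/C(C)=N/CC#N` and `C=C(C)/C=C(/C)NCC#N`? The calculation gives a reaction energy that comes to 1.9 kcal/mol between the reactant and the product, each at its lowest located minimum, in electronic energy at B3LYP-D3(BJ)/def2-SVP in the gas phase. Next comes a reaction energy that comes to 5.8 kcal/mol between the reactant and the product, each at its lowest located minimum, in electronic energy at B3LYP-D3(BJ)/6-31G(d)//B3LYP-D3(BJ)/def2-SVP in the gas phase. Then stands a reaction energy that comes to 2.4 kcal/mol between the reactant and the product, each at its lowest located minimum, in electronic energy at B3LYP-D3(BJ)/def2-TZVP//B3LYP-D3(BJ)/def2-SVP in the gas phase. The series ends on a reaction energy that comes to 2.0 kcal/mol between the reactant and the product, each at its lowest located minimum, in electronic energy at PBE0-D3(BJ)/def2-TZVP//B3LYP-D3(BJ)/def2-SVP in the gas phase.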